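Student: Here is the step, `c1ccc(Oc2ccc(OC[C@@H]3C[N@@+:8]3([CH2:2][CH:9]=[CH2:6])[O-:7])cc2)cc1>>c1(OC[C@H]2[N:8]([O:7][CH2:6][CH:9]=[CH2:2])C2)ccc(Oc2ccccc2)cc1`; how high is its barrier, and how long are the two changing bonds at the saddle point?

Tutor: The forecaster thought of the charges. It reasoned that the charge-separated amine oxide should be neutralised in the product, and it argued that the gas phase would leave the dipole of the reactant unstabilised.

Let us read the drawing with that in mind. In the reactant N8 bears a positive charge and O7 a negative one, and in the product both are neutral. The reactant also holds a three-membered ring, and the product keeps it. C6-O7 forms and C2-N8 breaks, while C9-C2 becomes a double bond and C6-C9 turns into a single bond.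

This is a [2,3]-sigmatropic shift of an N-allyl amine oxide.

The forecaster concluded that the driving force should be large. It expected a low barrier and an early transition state from that. It reasoned that the reactant in the gas phase should sit close to the barrier top. The forecaster judged that the cyclic geometry should keep the barrier from vanishing. It argued that the cationic nitrogen should be a good leaving centre, so C2-N8 should be strongly stretched at the transition state. The forecaster expected C6-O7 to remain long there, well above its final length.

Let us turn to the calculation.

The energies and coordinates were taken from OrbMol v2 (a neural network potential). Barriers count from the starting minimum, as gas-phase electronic energy.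

How high is the climb? The computed step has a 26.9 kcal/mol barrier. The blind forecast of 14.0 kcal/mol for the barrier ended up 12.9 kcal/mol too low. For the overall energy change, the computation finds a reaction energy of -16.2 kcal/mol, between the path's two minima. The path began from a single starting conformer.

Now look inside the transition state. Bond orders are Wiberg values, by GFN2-xTB. Within the allyl unit, the saddle point shows a bond order of 1.44 for C9-C2 at the saddle point and a bond order of 1.45 for C6-C9. The two bonds that change partners show a bond order of 0.41 for C6-O7 and a bond order of 0.39 for C2-N8.

The bond being lost comes next. The reactant has a C2-N8 separation of 1.48 Å at the path's start, and the saddle point has C2-N8 at 1.94 Å at the saddle point. The forecast of 1.95 Å for C2-N8 was 0.01 Å too long.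

That leaves the new bond to oxygen. The product has a C6-O7 length of 1.42 Å at the path's product end, and the optimised saddle point has C6-O7 of length 1.97 Å at the saddle point. The guess of 2.15 Å for C6-O7 turned out 0.18 Å too long. The potential approximates ωB97M-V in def2-TZVPD. The energy of the saddle point was lowered by three tenths of a kcal/mol, to match DFT on related steps.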